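`CCC(=O)C[N+:4]([B-:2](F)(F)[CH2:3][CH:6]=[CH2:5])=[CH2:8]`

Which bonds change in this step, and what reaction energy does it carry?

The ring of six reacting atoms runs through B2, C3, C6, C5, C8 and N4, and the reaction as drawn is `CCC(=O)C[N+:4]([B-:2](F)(F)[CH2:3][CH:6]=[CH2:5])=[CH2:8]>>CCC(=O)C[N:4]([B:2](F)F)[CH2:8][CH2:5][CH:6]=[CH2:3]`. The step drawn here, read from left to right, is a transfer of the allyl group from boron to the imine carbon within the adduct of an allylborane with an imine, over a ring of six, giving an aminoborane.

On the left stands one molecule with formal charges on two atoms: plus on N4, minus on B2. N4 is the nitrogen of an iminium unit, and its double bond N4-C8 ends in the methylene carbon C8. A methylene group also stands on N4, and it carries the carbonyl of an ethyl ketone. B2 is a four-coordinate boron with two fluorine atoms on it. The bond C3-B2 ties it to the allyl group, whose double bond C5-C6 ends in the methylene carbon C5. On the right stands again one molecule, this time with no formal charges: B2 is three-coordinate and N4 is an amine-type nitrogen.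

One bond forms, C5-C8, between the two methylene ends of the ring. One bond breaks, C3-B2. Of the drawn double bonds, C5-C6 drops to a single bond and N4-C8 drops to a single bond, while C6-C3 rises to a double bond. The chain on N4 in the product is a butenyl group running C8, C5, C6, C3, with C3 as a methylene end.

Everything here is at B3LYP-D3(BJ)/def2-SVP in the gas phase, the geometries and harmonic frequencies too; each reaction energy is the difference between the reactant and the product, each at its lowest located minimum: what the product side has, less what the reactant side has; the class is one in which one molecule becomes another; 298.15 K, every species an ideal gas at 1 atm; the entropy term means minus the temperature times the entropy of the product side less that of the reactant side, so lost entropy shows as a plus. This step's reaction energy is -24.7 kcal/mol in electronic energy and -24.0 kcal/mol in free energy: a correction of +0.7 kcal/mol. The correction splits into +1.8 kcal/mol from zero-point energy and thermal enthalpy and -1.1 kcal/mol from the entropy term. Leaving the class aside and counting all 17,607 computed steps in which one molecule becomes another, none larger than 26 non-hydrogen atoms, the correction has a median of +0.1 kcal/mol, and four in five lie between -1.6 kcal/mol and +3.1 kcal/mol; a step of an unknown class can go by the rule by the count of molecules: its electronic reaction energy alone, with a margin of 3.0 kcal/mol. For the 192 steps counted in this class alone the correction has a median of +1.5 kcal/mol and spans +0.5 kcal/mol to +2.6 kcal/mol in four cases of five; this step's own correction lies inside that range. The class's own rule puts the reaction energy in free energy of a further step of the class at its electronic reaction energy plus 1.5 kcal/mol, margin 1.1 kcal/mol (how far that range reaches from its median: at least four in five of the counted steps stay within that margin); such a margin covers the correction alone and says nothing of how accurate either reaction energy is; a class whose margin is over half of its median (1.1 kcal/mol on 1.5 kcal/mol) settles the correction's sign in four cases of five and leaves its size between +0.5 kcal/mol and +2.6 kcal/mol: the sign carries over, the amount does not. Here the rule by the count of molecules leaves -24.7 kcal/mol as it stands, and the calculation gives -24.0 kcal/mol: a gap of 0.7 kcal/mol, inside that rule's margin of 3.0 kcal/mol. The class's rule yields -24.7 kcal/mol plus 1.5 kcal/mol, that is -23.2 kcal/mol, and leaves 0.8 kcal/mol to the computed -24.0 kcal/mol: inside the class's margin of 1.1 kcal/mol; on this step the rule by the count of molecules is the closer of the two.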